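Which numbers can stand as the barrier of the step `O=[C:8]=[C:3](Cl)Cl.CC[C:5]#[C:7]C(F)F>>CC[C:5]1=[C:7](C(F)F)[C:8](=O)[C:3]1(Cl)Cl`?

Two bonds form, C3-C5 and C8-C7. C3-C8 drops to a single bond, and C7-C5 drops to a double bond. C3 carries the two chlorines, C8 carries the oxygen, C5 carries the ethyl group and C7 carries the difluoromethyl group. The product holds a ring of four carbons with its carbonyl group on the ring. As drawn, from left to right, this step is a [2+2] cycloaddition of a ketene with an alkyne to a cyclobutenone. How high is the saddle point above the complex of the two partners? How far does that number move from one kind of energy to the next? Where does the step lead?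

Unless the sentence names something else, read every energy as electronic energy at ωB97M-V/def2-TZVP on geometries from B3LYP-D3(BJ)/def2-SVP in the gas phase and every barrier as measured from the complex of the two partners. In the calculation, the saddle point stands behind a barrier that comes to 18.0 kcal/mol in electronic energy above the complex of the two partners at ωB97M-V/def2-TZVP//B3LYP-D3(BJ)/def2-SVP in the gas phase. Zero-point energy is the next term, and with it the step shows a barrier that comes to 17.5 kcal/mol in electronic energy with zero-point energy above the complex of the two partners at ωB97M-V/def2-TZVP//B3LYP-D3(BJ)/def2-SVP in the gas phase. As a shift, at B3LYP-D3(BJ)/def2-SVP in the gas phase, electronic energy with zero-point energy in place of electronic energy moves the barrier, counted from the complex of the two partners, by 0.5 kcal/mol: the two values count as about the same. Enthalpy is the next kind, and the step now has a barrier that comes to 16.7 kcal/mol in enthalpy above the complex of the two partners at ωB97M-V/def2-TZVP//B3LYP-D3(BJ)/def2-SVP in the gas phase. As a shift, at B3LYP-D3(BJ)/def2-SVP in the gas phase, enthalpy in place of electronic energy lowers the barrier, counted from the complex of the two partners, by 1.3 kcal/mol. Free energy in the harmonic treatment brings the step to a barrier that comes to 19.4 kcal/mol in free energy (harmonic, 1 atm) above the complex of the two partners at ωB97M-V/def2-TZVP//B3LYP-D3(BJ)/def2-SVP in the gas phase. As a shift, at B3LYP-D3(BJ)/def2-SVP in the gas phase, free energy (harmonic, 1 atm) in place of electronic energy raises the barrier, counted from the complex of the two partners, by 1.4 kcal/mol.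

The treatment of low modes after Grimme places the entropy of each vibration between that of a harmonic oscillator and that of a free rotor, closer to the rotor the softer the vibration, while zero-point energy and enthalpy stay harmonic. With that treatment the step carries a barrier that comes to 18.8 kcal/mol in free energy (low modes after Grimme, 1 atm) above the complex of the two partners at ωB97M-V/def2-TZVP//B3LYP-D3(BJ)/def2-SVP in the gas phase. Last comes the standard state. Moved to the other standard state, the harmonic treatment leaves the step with a barrier that comes to 19.4 kcal/mol in free energy (harmonic, 1 M) above the complex of the two partners at ωB97M-V/def2-TZVP//B3LYP-D3(BJ)/def2-SVP in the gas phase, and the low-mode treatment leaves it with a barrier that comes to 18.8 kcal/mol in free energy (low modes after Grimme, 1 M) above the complex of the two partners at ωB97M-V/def2-TZVP//B3LYP-D3(BJ)/def2-SVP in the gas phase.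

Now to where the step leads. The path ends with a reaction energy that comes to -52.6 kcal/mol in electronic energy between the minima at the two ends of the path at ωB97M-V/def2-TZVP//B3LYP-D3(BJ)/def2-SVP in the gas phase. The calculation also returns a reaction energy that comes to -52.9 kcal/mol in electronic energy between the minima at the two ends of the path at B3LYP-D3(BJ)/def2-SVP in the gas phase.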